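The forecaster saw the drawn structures, the bonds that change, the level and the medium, and no number of the calculation. The reaction is `C=C[CH:1]([NH2:4])[CH2:7]O.[O:2]=[CH2:5]>>[H]/[N:4]=[CH:1]/C=C.O[CH2:7][CH2:5][OH:2]`. The amino alcohol `C=C[CH:1]([NH2:4])[CH2:7]O` and formaldehyde, `[CH2:5]=[O:2]`, stand on one side; the imine `[H]/[N:4]=[CH:1]/C=C` and the diol `O[CH2:7][CH2:5][OH:2]` stand on the other. Between the two drawings C7-C5 forms and O2-H4 forms, while C7-C1 breaks and H4-N4 breaks. C1-N4 rises to a double bond, and C5-O2 drops to a single bond. The six reacting atoms C1, C7, C5, O2, H4 and N4 form one ring at the transition state.

From these structures the forecaster reasoned toward the barrier as follows. It reasoned that a single bond between two carbons would have to be cleaved with no charge separation and no push from a leaving group. The forecaster judged that the saturated diol would be a poor partner for the reverse reaction. The vinyl group on C1 was expected to help somewhat, since the forecaster thought the developing double bond to nitrogen would become conjugated with it. The forecaster argued that formaldehyde would make the formation of C7-C5 as easy as a carbonyl partner could make it. On the look of the transition state, the forecaster reasoned that bond making and bond breaking would occur jointly and that the two sides would be close in energy, so it expected a central transition state. It expected C7-C1 to be stretched there, and it expected the forming C7-C5 contact to be slightly longer than the breaking one.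

The geometry comes first. At the saddle point the calculation gives lengths of 2.21 Å for C7-C5 and 1.61 Å for O2-H4 and 2.64 Å for C7-C1 and 1.05 Å for H4-N4 at the transition state. For what follows on bond orders, the charges are IAO charges and the bond orders are of Wiberg's kind, in the IAO basis, at B3LYP-D3(BJ)/def2-SVP on the data set's geometries. For the two bonds at C7 the calculation gives a C7-C1 bond order of 0.23 at the transition state and a C7-C5 bond order of 0.41. On how far each of these has come: C7-C1 has made 76% of its change in bond order, and C7-C5 has made 41% of its change in bond order. For the two bonds to the hydrogen: H4-N4 has made 20% of its change in bond order, and O2-H4 has made 17% of its change in bond order. Over the whole ring, the four forming and breaking bonds have made 38% of their change in bond order on average, and the calculation gives a synchronicity of 0.65 at the transition state.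

The energies need their convention: the level is B3LYP-D3/TZVP in the gas phase and the energies are given in electronic energy, unless something else is named; a barrier is counted from the separate reactants, each as the data set optimised it on its own. The RGD1 data set gives the energies, at B3LYP-D3/TZVP; ours, on the set's geometries, are the bond orders and charges, at B3LYP-D3(BJ)/def2-SVP; the set assigned the saddle point to this reaction with a trained classifier, and it reports no path followed from it at a DFT level. The calculation gives a 54.5 kcal/mol barrier in electronic energy at B3LYP-D3/TZVP in the gas phase (above the separate reactants, each as the data set optimised it on its own). For the balance of the two sides it gives a reaction energy of -0.3 kcal/mol in electronic energy at B3LYP-D3/TZVP in the gas phase (between the molecules of the two sides, each as the data set optimised it on its own). The way back has a reverse barrier of 54.8 kcal/mol in electronic energy at B3LYP-D3/TZVP in the gas phase (above the separate products, each as the data set optimised it on its own).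

The verdicts can now be taken item by item. On the barrier: the blind forecast of 49.0 kcal/mol for the barrier in electronic energy at B3LYP-D3/TZVP in the gas phase (above the separate reactants, each as the data set optimised it on its own) came out 5.5 kcal/mol too low. On the position of the saddle point: the blind forecast that the transition state would be central does not hold: the transition state is early. On the forming bond between the two carbons: the blind forecast of 2.20 Å for C7-C5 at the transition state came out 0.01 Å too short, which counts as a hit. On the breaking bond: the forecast of 2.10 Å for C7-C1 came out 0.54 Å too short.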